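How high is the barrier of the step `c1ccc([N+:6](=[CH2:7])[O-:4])cc1.Clc1cccc([C:1]#[CH:5])c1>>Clc1cccc([C:1]2=[CH:5][O:4][N:6](c3ccccc3)[CH2:7]2)c1`, and what does its transition state look like?

The answer starts from what the forecaster could see: the two structures, the bonds that change, the level and the medium, while every number of the calculation stayed hidden from it.

As drawn, from left to right, this step is a 1,3-dipolar cycloaddition of a nitrone to an alkyne.

Partner A is `[CH2:7]=[N+:6]([O-:4])c1ccccc1`, which bears O4, N6 and C7, and partner B is `[CH:5]#[C:1]c1cccc(Cl)c1`, which bears C1 and C5.

Partner A carries a phenyl group on N6, with C7 as a methylene end doubly bonded to the positively charged N6, and O4 as the negatively charged oxygen on that nitrogen. Partner B carries the chlorophenyl group on C1, and C5 is the terminal alkyne carbon with its hydrogen. As drawn, C7-C1 forms and O4-C5 forms, so two bonds form and a ring of five atoms closes. Three of its atoms, O4, N6 and C7, come from partner A, and two, C1 and C5, come from partner B. C7-N6 drops to a single bond, and the formal charges on N6 and O4 are gone in the product. The phenyl group stays on N6, the chlorophenyl group stays on C1, and C1-C5 drops from a triple to a double bond inside the new ring. The drawing gives no height for the barrier and no length at the saddle point, so those had to come from reasoning.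

The forecaster reasoned toward a barrier, two lengths and the look of the transition state. The forecaster reasoned that an alkyne would react less readily than an alkene because its in-plane pi system would be poorly polarizable. It guessed a figure for the barrier from that. The forecaster expected C7-C1 to be the shorter of the two forming bonds at the transition state because C7 should carry more of the frontier orbital amplitude. It guessed a length for each of the two. It thought both forming bonds would still be long relative to their final lengths. It pictured the alkyne as only slightly bent. The forecaster concluded that the transition state would be early.

Now the climb itself. Unless something else is named, barriers are counted from the separated molecules and given in electronic energy, in the gas phase, at ωB97M-V/def2-TZVP//B3LYP-D3(BJ)/def2-SVP. The calculation gives a barrier of 5.5 kcal/mol in electronic energy above the separated molecules at B3LYP-D3(BJ)/def2-SVP in the gas phase. Next stands a barrier of 10.3 kcal/mol in electronic energy above the separated molecules at ωB97M-V/def2-TZVP//B3LYP-D3(BJ)/def2-SVP in the gas phase. The blind forecast of 14.0 kcal/mol for the barrier in electronic energy above the separated molecules at ωB97M-V/def2-TZVP//B3LYP-D3(BJ)/def2-SVP in the gas phase proved 3.7 kcal/mol too high.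

How does the path run from there? The path runs in one stage, and its saddle point carries a single imaginary frequency of 400i cm-1. For the step as a whole there is a -53.4 kcal/mol reaction energy in electronic energy between the separate, relaxed molecules of the two sides at ωB97M-V/def2-TZVP//B3LYP-D3(BJ)/def2-SVP in the gas phase.

What does the climb cost each partner? The electronic distortion energy of partner A at B3LYP-D3(BJ)/def2-SVP in the gas phase, 9.3 kcal/mol, and that of partner B, 9.5 kcal/mol, are about the same. Against this stands an electronic interaction energy of -13.4 kcal/mol between the two distorted partners at the transition state at B3LYP-D3(BJ)/def2-SVP in the gas phase.

Which way does charge move between the partners? Between the frontier orbitals, the gap from the HOMO of partner A to the LUMO of partner B at B3LYP-D3(BJ)/def2-SVP, 4.8 eV, is smaller than the gap from the HOMO of partner B to the LUMO of partner A at B3LYP-D3(BJ)/def2-SVP, 5.2 eV. For all that comes next, by bond order is meant the Wiberg bond order in the IAO basis, by charge the IAO charge, at B3LYP-D3(BJ)/def2-SVP. Partner A has given up 0.05 e of charge at the transition state, and partner B has taken up 0.05 e of charge at the transition state. At the start of the path the two end atoms of partner A hold -0.26 e on C7 at the reactant end of the path and -0.50 e on O4. At the saddle point they hold -0.18 e on C7 at the transition state and -0.42 e on O4.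

Now the two forming bonds, each set beside its end point. The path ends with C7-C1 measuring 1.51 Å at the product end of the path, and the optimised saddle point has C7-C1 measuring 2.26 Å at the transition state. The forecast of 2.20 Å for C7-C1 proved 0.06 Å too short, which counts as a hit. The other new bond has O4-C5 measuring 1.35 Å at the product end of the path, set beside O4-C5 measuring 2.06 Å at the transition state. The forecast of 2.32 Å for O4-C5 proved 0.26 Å too long. The guess that C7-C1 would be the shorter forming bond at the transition state did not hold.

How far have these bonds come? The bond order of C7-C1 at the transition state, 0.30, and that of O4-C5, 0.34, are about the same. Beside them stand a C7-N6 bond order of 1.40 at the transition state, a C1-C5 bond order of 2.45 and an N6-O4 bond order of 1.21. Of the stretching of the two forming bonds in the imaginary mode, C7-C1 makes up 60%. Along the path C7-C1 and O4-C5 change together. C7-C1 has covered 30% of the way to its product bond order at the transition state, and O4-C5 has covered 31% of the way to its product bond order. The two forming bonds have made 30% of their change in bond order on average. The blind forecast that the transition state would be early holds: the saddle point is early.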